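Look first at what sits where, class. In `C[S:9]Cc1ccccc1Cl` the sulfur S9 carries a methyl group on one side and, on the other, a methylene group joined to a benzene ring, with a chlorine on the ring carbon next to that methylene. In `CO[CH2:8][Br:6]` the carbon C8 is a methylene that carries Br6 and is joined to the oxygen of a methoxy group. The whole change as drawn is `C[S:9]Cc1ccccc1Cl.CO[CH2:8][Br:6]>>CO[CH2:8][S@@+:9](C)Cc1ccccc1Cl.[Br-:6]`. You can read the bonds off it: S9-C8 forms, C8-Br6 breaks, S9 ends up with three carbons and a positive charge, and Br6 leaves as bromide.

As drawn, from left to right, this step is a bimolecular alkylation of a sulfide by an alkyl halide to a sulfonium salt.

What would one expect from these structures alone? The forecaster reasoned that the oxygen lone pair next to C8 would stabilise positive charge as C8-Br6 stretched. The forecaster thought that C8 would behave like a nearly free cation, and it expected the breaking of C8-Br6 to run ahead of the making of S9-C8. The forecaster judged that the sulfur would mostly capture a carbon already on its way to a cation. It expected an early transition state because the rest of the path would be capture running downhill once the bromide had moved out. It expected one stage through one transition state, since a cation at C8 would not survive as a separate minimum with the sulfur close by. For the barrier the forecaster guessed a value from the same reasoning.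

Now walk the path with the calculation. Unless something else is named, an energy here is an electronic energy at B3LYP-D3(BJ)/ma-def2-SVP (with p functions on hydrogen) in a conductor-like polarizable continuum model of acetonitrile, and a barrier is counted from the complex of the two partners; the geometries were optimised in that medium too. Bond orders are Wiberg bond orders in the IAO basis and charges are IAO charges.

Keep your eye on S9, C8 and Br6. 3% into the stretch of the path in which the bonds change, the electronic energy at B3LYP-D3(BJ)/ma-def2-SVP (with p functions on hydrogen) in a conductor-like polarizable continuum model of acetonitrile stands at 1.9 kcal/mol above the complex of the two partners; S9-C8 is 3.26 Å long (bond order 0.02), C8-Br6 is 2.17 Å long (0.75).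

Where does the transition state lie? The transition state lies at 50% of the stretch of the path in which the bonds change.

Look again at the two bonds at C8, S9-C8 and C8-Br6. 50% into the stretch of the path in which the bonds change, the electronic energy at B3LYP-D3(BJ)/ma-def2-SVP (with p functions on hydrogen) in a conductor-like polarizable continuum model of acetonitrile stands at 6.6 kcal/mol above the complex of the two partners; S9-C8 is 2.68 Å long (bond order 0.26), C8-Br6 is 2.79 Å long (0.25).

How far have the bonds changed at this point? The blind forecast that the transition state would be early does not hold: the two forming and breaking bonds have made 50% of their change in bond order at the transition state, on average: by that measure (under 40% early, over 60% late) it is central; where it lies on the way, in per cent of the stretch, is another measure.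

How high is the barrier? The calculation gives a barrier of 10.7 kcal/mol in electronic energy above the complex of the two partners at ωB97M-V/def2-TZVP//B3LYP-D3(BJ)/ma-def2-SVP (with p functions on hydrogen) in a conductor-like polarizable continuum model of acetonitrile. The path itself shows a barrier of 6.6 kcal/mol in electronic energy above the complex of the two partners at B3LYP-D3(BJ)/ma-def2-SVP (with p functions on hydrogen) in a conductor-like polarizable continuum model of acetonitrile. The blind forecast of 13.0 kcal/mol for the barrier in electronic energy above the complex of the two partners at B3LYP-D3(BJ)/ma-def2-SVP (with p functions on hydrogen) in a conductor-like polarizable continuum model of acetonitrile was 6.4 kcal/mol too high.

Do S9-C8 and C8-Br6 change together or one after the other? The blind forecast that C8-Br6 would change before S9-C8 along the path has the numbers leaning in its favour: they put C8-Br6 ahead, though not by enough on every measure for a firm call.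

As to the shape of the path, the forecast that the path would run in one stage does not hold: the path runs in two stages through a single transition state, with no minimum between them.

At 50% of the stretch of the path in which the bonds change the path is not yet at its end: the energy there lies 10.9 kcal/mol above the minimum at the product end of the path. Over the whole path the calculation finds a -4.3 kcal/mol reaction energy in electronic energy between the minima at the two ends of the path at B3LYP-D3(BJ)/ma-def2-SVP (with p functions on hydrogen) in a conductor-like polarizable continuum model of acetonitrile.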